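Look at what sits at the reacting atoms in `Br[C:6]#[CH:1].C[BH:7]C>>C[B:7](C)[C:6](Br)=[CH2:1]`. On the alkyne, you see a bromine on C6 and a hydrogen on C1; on the borane, you see two methyl groups and H7 on B7. The step drawn here, read from left to right, is a hydroboration of an alkyne by a free monomeric borane, boron and hydrogen adding to one side over four centres. What does each molecule bring to the step? The alkyne brings the triple bond C6-C1, and the borane brings the B7-H7 bond. Which bonds change? C6-B7 forms between boron and the carbon that carries the bromine. C1-H7 forms at the other alkyne carbon, and B7-H7 breaks. And what is new in the product `[CH2:1]=[C:6](Br)[B:7](C)C`? You now find the bromine and the boron both on C6, two hydrogens on C1, and C6-C1 drawn as a double bond. In this class two molecules meet at the saddle point; level, geometries and harmonic frequencies: B3LYP-D3(BJ)/def2-SVP, gas phase; both barriers count from the separated molecules. At absolute zero the vibrations still hold energy, the zero-point energy; its change up to the saddle point corrects the electronic barrier. In electronic energy the barrier is 2.0 kcal/mol, with zero-point energy 3.8 kcal/mol: this step's correction comes to +1.8 kcal/mol. 76 of this class's steps give a median correction of +1.8 kcal/mol; their middle four fifths span +0.1 kcal/mol to +2.2 kcal/mol; the step told here lies inside that range. The rule to carry over: electronic barrier plus 1.8 kcal/mol gives the barrier with zero-point energy, within 1.7 kcal/mol for at least four in five counted steps. Checked on this step itself: 3.8 kcal/mol from the rule, 3.8 kcal/mol from the calculation, a distance of 0.0 kcal/mol, inside the margin.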